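Here is the step: `[C:6](/[CH:3]=[CH:7]/c1ccc(cc1Cl)Cl)(c1sc(N2CCCC2)nc1N)=O.C[S-:8]>>s1c(/[C:6](=[CH:3]\[C@H:7]([S:8]C)c2ccc(Cl)cc2Cl)[O-])c(nc1N1CCCC1)N`.

C7-S8 has to form. As drawn, no bond breaks. C3-C7 falls to a single bond. C6-C3 turns into a double bond, and the bond from C6 to oxygen falls to a single bond. The drawing shows a conjugate addition of a thiolate to an unsaturated carbonyl compound.

I look at the atoms next. S8 is bonded to a methyl group and carries the negative charge of the methanethiolate. In the substrate, C7 holds one hydrogen and a phenyl ring with two chlorines. C3 holds one hydrogen and is bonded to C7 and C6. C6 carries the carbonyl oxygen and a five-membered ring with sulfur and nitrogen in it. That ring bears an amino group and a pyrrolidine ring. In the product the negative charge stands on that oxygen, and C7 has four different groups on it.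

So I have questions. How close does S8 come to C7 at the transition state? What do C7-S8, C3-C7 and C6-C3 look like there? Which partner gives electrons? How high is the climb, and where does the step finish? The source of the coordinates and energies is the neural network potential OrbMol v2. The potential was fitted to ωB97M-V/def2-TZVPD. Geometries and energies both include a correction from a small network taught on related steps at the potential's target DFT level.

I take the distance now. The saddle point shows a C7-S8 distance of 2.28 Å. Beside it I set C7-S8 measuring 1.93 Å in the path's last minimum.

I need a measure for the bonds. I note that GFN2-xTB supplied the Wiberg bond orders and the charges. The saddle point has a bond order of 0.45 for C7-S8 at the saddle, a bond order of 1.38 for C3-C7 and a bond order of 1.25 for C6-C3.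

Electrons next. The calculation shows that the methanethiolate has given up electron density at the transition state, and the substrate has taken up electron density at the saddle point.

I turn to the energy and fix one convention: gas-phase electronic energy is meant, counted from the partners' complex. How high is the climb? The computation returns a 1.7 kcal/mol barrier. Where does the step finish? Here I read a -0.3 kcal/mol reaction energy from the first minimum to the last. Just one starting conformer and arrangement of the partners was followed. In one direction, forward or back, the barrier is near the error of the method. The saddle point lies below the separated partners.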